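How far along its path does the saddle point of this step lie, how does that position go with the reaction energy, and does this step stand with its class?

At the reactant end of the path, before any bond has started to change, there are two molecules, the azide `C=C[N:8]=[N+:4]=[N-:1]` and the alkyne `CC[C:9]#[C:6]C(=O)OC`. The step as drawn takes them to a single product: `C=C[N:8]=[N+:4]=[N-:1].CC[C:9]#[C:6]C(=O)OC>>C=C[n:8]1[n:4][n:1][c:6](C(=O)OC)[c:9]1CC`. As drawn, from left to right, this step is a 1,3-dipolar cycloaddition of an azide to an alkyne.

The azide is a chain of three nitrogen atoms, with N8 at one end, N4 in the middle and N1 at the other end. As drawn, N4 carries the formal positive charge and N1 the formal negative charge. N8 bears a vinyl group, and the carbon-carbon double bond of that group stands directly next to this reacting atom. N1 is the terminal atom of the chain and bears no group.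

The alkyne has its triple bond between C9 and C6. C9 bears an ethyl group. C6 bears a methyl ester group, whose carbonyl carbon is bonded directly to C6. The two alkyne carbons thus carry different groups, an alkyl chain on C9 and a carbonyl group on C6.

Two bonds form in this step. The new bond N8-C9 joins the nitrogen with the vinyl group to the carbon with the ethyl group. The new bond N1-C6 joins the terminal nitrogen to the carbon with the ester group. No bond breaks: N8-N4, N4-N1 and C9-C6 all remain as bonds of the product, each with a reduced order.

The product is a triazole, whose ring runs through N8, N4, N1, C6 and C9 and closes at N8-C9. In it the vinyl group stays on N8, the ethyl group on C9 and the ester group on C6, so the vinyl and ethyl groups stand on neighbouring ring atoms, as do the ethyl and ester groups. At the saddle point the reacting atoms form a ring of five atoms.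

How far a bond has come means the share that it has made of its change in Wiberg bond order between the path's two ends; energies are electronic, at B3LYP-D3(BJ)/def2-SVP, in the gas phase, counted from the complex of the two partners. The step has a barrier of 21.3 kcal/mol and a reaction energy of -67.5 kcal/mol. The saddle point has N8-C9 at 2.15 Å (bond order 0.28) and N1-C6 at 2.21 Å (bond order 0.27). There the two forming bonds have come 22% of their way on the mean; in its class, 145 steps computed alike, the median is 22% and eight of ten lie between 21% and 24%: this step lies at that median. Halved at the median of their reaction energies, -66.6 kcal/mol, these steps show a median of 21% at the saddle points of the more downhill half and of 22% in the other half: within a point of each other: in this class the two halves do not part; this step is of the more downhill half. Over 87 classes computed alike the classes' saddle points lie at a median of 27% in the most downhill third of the classes, by their median reaction energies (-107.9 kcal/mol to -31.5 kcal/mol), of 39% in the middle third and of 51% in the third at the uphill end (-9.5 kcal/mol to +39.7 kcal/mol); this step's class, at -66.6 kcal/mol, stands in the first third; for related steps textbooks know this direction, the more downhill the earlier the saddle point, as the Hammond postulate. Within 2 points of the median of this step's class: there lie eight of ten or more of its steps, and so much a next step of the class has to allow for.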